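`CC(C)C[C:3]([C:1](C)=[O:5])=[C:9]=[O:7].CO[C:8]#[CH:6]`

In both reactions the same ketene, `C[C:1](=[O:5])[C:3](=[C:9]=[O:7])CC(C)C`, meets a terminal alkyne. Its C3 carries an isobutyl chain and the acetyl carbon C1, whose carbonyl oxygen is O5, and C3 is double-bonded to the ketene carbon C9, which holds O7. The alkyne has the terminal carbon C6 and the inner carbon C8. In both reactions two bonds form, O5-C8 and C9-C6. Each product, `CO[c:8]1[cH:6][c:9](=[O:7])[c:3](CC(C)C)[c:1](C)[o:5]1` or `C[c:8]1[cH:6][c:9](=[O:7])[c:3](CC(C)C)[c:1](C)[o:5]1`, contains a six-membered ring. One thing differs: the group on C8, methoxy in `[CH:6]#[C:8]OC` and methyl in `[CH:6]#[C:8]C`. C8 is an atom that gains a bond, and the varied group sits directly on it; C6, the other alkyne carbon, stands next to it. What does the exchange of one group for the other do to the barrier?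

For all that comes next, energies are given in electronic energy at ωB97M-V/def2-TZVP//B3LYP-D3(BJ)/def2-SVP in the gas phase, unless something else is named, and a barrier is counted from the separated molecules. Turning to the two alkynes, from the methoxy member to the methyl member the barrier in electronic energy above the separated molecules at ωB97M-V/def2-TZVP//B3LYP-D3(BJ)/def2-SVP in the gas phase goes up by 9.2 kcal/mol, from 12.9 kcal/mol to 22.1 kcal/mol.

What do the two transition states look like? For the bonds there, by bond order is meant the Wiberg bond order in the IAO basis, at B3LYP-D3(BJ)/def2-SVP. The new bond at the carbon that bears the group is O5-C8, and the question is how long it is and how far it has come. In the calculation, O5-C8 at the transition state of the methoxy member, 2.61 Å, is longer than that bond at the transition state of the methyl member, 2.34 Å. On the scale of bond order, the share of its change in bond order that O5-C8 has made at the transition state of the methyl member, 11%, is larger than that at the transition state of the methoxy member, 3%. The other new bond is C9-C6, between the ketene carbon and the terminal alkyne carbon. For this bond, C9-C6 at the transition state of the methyl member, 1.98 Å, is shorter than that bond at the transition state of the methoxy member, 2.10 Å, and the share of its change in bond order that C9-C6 has made at the transition state of the methoxy member, 27%, is smaller than that at the transition state of the methyl member, 36%.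

Which of the two bonds is further along within each member? The optimised structures answer for both: at the transition state of the methoxy member, C9-C6 is further along than O5-C8, and at the transition state of the methyl member, O5-C8 is less advanced than C9-C6. As for the place on the path, the transition state is early in both members.

Where does the step end? With the ring closed in both products, the reaction energy in electronic energy between the separate, relaxed molecules of the two sides at ωB97M-V/def2-TZVP//B3LYP-D3(BJ)/def2-SVP in the gas phase for the methoxy member, -73.1 kcal/mol, is lower than that for the methyl member, -59.8 kcal/mol. With the energies of the geometry optimisation, the barrier in electronic energy above the separated molecules at B3LYP-D3(BJ)/def2-SVP in the gas phase for the methyl member, 15.9 kcal/mol, is higher than that for the methoxy member, 7.2 kcal/mol.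

Does the C9-C6 distance at the transition state go along with the barrier here?

In this pair the lower barrier in electronic energy above the separated molecules at ωB97M-V/def2-TZVP//B3LYP-D3(BJ)/def2-SVP in the gas phase goes with the longer C9-C6 distance at the transition state.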